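What can be read off the structures before any number is brought in? Both reactants carry a ring of five carbons. In `C[Si:6](C)(C)[C@@H:7]1[CH:5]=[CH:1][CH:8]=[C:9]1Cl` a trimethylsilyl group sits on C7, the ring carbon that also holds a hydrogen, and a chlorine sits on its neighbour C9. In `C[Si:6](C)(C)[C@@H:7]1[CH:5]=[CH:1][CH:8]=[C:9]1c1ccco1` the silyl group stands on the same carbon, and a 2-furyl group takes the place of the chlorine. Si6-C7 breaks and Si6-C9 forms, so silicon moves to the neighbouring ring carbon. C7-C5 and C8-C1 rise to double bonds, while C9-C8 and C1-C5 drop to single bonds. The one change therefore stands on an atom that gains a bond.

What should that change do? The forecaster reasoned that the 2-furyl group would conjugate with the ring diene and stabilize the reactant. It expected that conjugation to be lost at the transition state, where C9 would become pyramidal. It also expected the silyl group to be pushed against the furyl ring there. The forecaster thought the chlorine would do little for the reactant. Its inductive pull should spread the charge on the ring at the transition state. Chlorine should also offer almost no resistance to the approaching silicon. The forecaster concluded that the chloro member would have the lower barrier, and it guessed a size for the gap.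

Unless something else is named, an energy here is an electronic energy at ωB97M-V/def2-TZVP on geometries from B3LYP-D3(BJ)/def2-SVP in the gas phase, and a barrier is counted from the reactant at its lowest located minimum. The order of the two barriers: the blind forecast that the chloro member would have the lower barrier does not hold: the barrier in electronic energy above the reactant at its lowest located minimum at ωB97M-V/def2-TZVP//B3LYP-D3(BJ)/def2-SVP in the gas phase for the chloro member, 17.8 kcal/mol, is higher than that for the 2-furyl member, 15.4 kcal/mol. The blind forecast of 2.5 kcal/mol for the gap by which the chloro member would lie below the other, both barriers taken in electronic energy above the reactant at its lowest located minimum at ωB97M-V/def2-TZVP//B3LYP-D3(BJ)/def2-SVP in the gas phase, came out 4.9 kcal/mol too large. Set side by side, the barrier in electronic energy above the reactant at its lowest located minimum at ωB97M-V/def2-TZVP//B3LYP-D3(BJ)/def2-SVP in the gas phase of the chloro member lies 2.4 kcal/mol above that of the 2-furyl member.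

A barrier leaves the transition states unseen, and a sceptic has to look at them bond by bond. The varied group stands on C9. What of the bond that forms at that carbon? The calculation has Si6-C9 measuring 2.27 Å at the transition state of the chloro member, beside Si6-C9 measuring 2.24 Å at the transition state of the 2-furyl member. What of the bond that breaks? The optimised structures have Si6-C7 measuring 2.22 Å at the transition state of the chloro member, beside Si6-C7 measuring 2.25 Å at the transition state of the 2-furyl member.

Lengths cannot say how far a bond has changed, and that question needs another measure. Here by bond order is meant the Wiberg bond order in the IAO basis, at B3LYP-D3(BJ)/def2-SVP. How far have the two bonds come? The mean share of their change in bond order that the two forming and breaking bonds have made at the transition state of the 2-furyl member, 52%, is larger than that at the transition state of the chloro member, 46%. How evenly do they change? The synchronicity at the transition state of the 2-furyl member, 0.94, and that at the transition state of the chloro member, 0.93, are about the same. Where on the path does the saddle point lie? The transition state is central in both members.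

Where does the step end? The reaction energy in electronic energy between the separate, relaxed molecules of the two sides at ωB97M-V/def2-TZVP//B3LYP-D3(BJ)/def2-SVP in the gas phase for the 2-furyl member, 5.3 kcal/mol, is higher than that for the chloro member, 3.7 kcal/mol.

One doubt remains: what do the two barriers come to at the level used for the geometries? The barrier in electronic energy above the reactant at its lowest located minimum at B3LYP-D3(BJ)/def2-SVP in the gas phase for the chloro member, 19.0 kcal/mol, is higher than that for the 2-furyl member, 17.4 kcal/mol.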